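A: Let us begin with what the forecaster could see. It had the two drawn structures, the list of bonds that change, the level and the medium. It had no energy, no length and no bond order from the calculation.

B: Then read me the structures as drawn.

A: The reactant is `C=[C:3]1O[CH:7]=[C:1]=[CH:2][C:5]1=C`, a ring of six atoms. The oxygen links C3 and C7. C7, C1 and C2 carry two cumulated double bonds inside that ring. C3 and C5 each bear a methylene group outside the ring.

B: And the product?

A: It is `C=[C-:3]/[O+]=[CH:7]\[C:1]1=[CH:2][C:5]1=C`. C3-C5 breaks. C5-C1 forms, so C1, C2 and C5 make a ring of three atoms. What remains is an open chain, drawn with a negative charge on C3 and a positive charge on the oxygen.

B: How did the forecaster get from there to a barrier?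

A: The forecaster reasoned that the bent cumulated unit in the reactant would push the step forward. It thought that the small ring and the separated charges of the product would cost energy in the gas phase. The step should therefore run clearly upward in energy, in the forecaster's view.

B: What did that mean for the saddle point?

A: The forecaster inferred that the transition state would look like the product. It expected C3-C5 to be stretched well past a single bond, and it expected C5-C1 to be largely made. For the height, the forecaster argued that moving a carbon from one neighbour to another would be costly. It thought that relief in the reactant would take something off, and that the charge separation would put something on.

B: Now the optimised saddle point. What is its shape?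

A: The reacting atoms form a ring of five atoms there, and the path has a single stage. The saddle point carries a single imaginary frequency of 472i cm-1.

B: Where does the new bond stand?

A: The optimised structure has a C5-C1 distance of 1.60 Å at the transition state. The forecast of 1.85 Å for C5-C1 was 0.25 Å too long. For reference, the same contact ends at a C5-C1 distance of 1.46 Å at the product end of the path.

B: And the bond that opens?

A: It starts from a C3-C5 distance of 1.50 Å at the reactant end of the path. The saddle point shows a C3-C5 distance of 2.17 Å at the transition state. On this length: the forecast of 2.15 Å for C3-C5 was 0.02 Å too short, which counts as a hit.

B: Lengths are one measure. How far have the bond orders come?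

A: A word on definitions: the charges are IAO charges and the bond orders are of Wiberg's kind, in the IAO basis, at B3LYP-D3(BJ)/def2-SVP. By that measure, C5-C1 has covered 70% of the way to its product bond order at the transition state, and C3-C5 has covered 69% of the way to its product bond order. The pair shows a synchronicity of 0.99 at the transition state.

B: What is the position of the transition state along the path?

A: The blind forecast that the transition state would be late holds: the transition state is late.

B: That leaves the energy. What is the convention?

A: From here on, what follows is electronic energy at ωB97M-V/def2-TZVP on geometries from B3LYP-D3(BJ)/def2-SVP in the gas phase wherever nothing else is named, with each barrier counted from the minimum at the reactant end of the path. Between the two ends the calculation finds a reaction energy of 75.2 kcal/mol in electronic energy between the minima at the two ends of the path at ωB97M-V/def2-TZVP//B3LYP-D3(BJ)/def2-SVP in the gas phase.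

B: Do we have the climb from other functionals?

A: Two of them, on the same geometries. One yields a barrier of 77.5 kcal/mol in electronic energy above the minimum at the reactant end of the path at B3LYP-D3(BJ)/def2-SVP in the gas phase. Another yields a barrier of 76.6 kcal/mol in electronic energy above the minimum at the reactant end of the path at M06-2X/def2-TZVP//B3LYP-D3(BJ)/def2-SVP in the gas phase.

B: And at the reference functional?

A: There the climb comes out as a barrier of 80.8 kcal/mol in electronic energy above the minimum at the reactant end of the path at ωB97M-V/def2-TZVP//B3LYP-D3(BJ)/def2-SVP in the gas phase. As to the height, the blind forecast of 38.0 kcal/mol for the barrier in electronic energy above the minimum at the reactant end of the path at ωB97M-V/def2-TZVP//B3LYP-D3(BJ)/def2-SVP in the gas phase was 42.8 kcal/mol too low.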